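A: When this carbene meets this hydrosilane, which bonds change, where does the transition state lie, and how high is the barrier?

B: Start with the bonds that have to be made and broken, in this drawing: `C[O:6][C:1]Cl.FC(F)(F)c1ccc([SiH3:5])cc1>>C[O:6][C@@H:1](Cl)[SiH2:5]c1ccc(C(F)(F)F)cc1`. Two bonds form here: C1-Si5 and C1-H5. One bond breaks: Si5-H5. H5 therefore begins on Si5 and ends on C1, and Si5 keeps its aryl ring and its other two hydrogens. The two atoms of the breaking bond, Si5 and H5, both end up on C1. On the left, C1 carries two atoms, the chlorine and O6, and O6 carries a methyl group. The ring on Si5 holds the trifluoromethyl group para to the silicon. On the right, C1 carries four atoms: the chlorine, O6, Si5 and the former H5. As drawn, from left to right, this step is an insertion of a singlet carbene into the Si-H bond of a hydrosilane.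

Three atoms stand at the centre of the drawing: C1, Si5 and H5. We will follow them by three distances, and we will take your questions as the path comes to them. Two conventions come next. The setting, unless another is named: electronic energy, B3LYP-D3(BJ)/def2-SVP, the gas phase, with a barrier measured from the complex of the two partners. Also, the bond orders are of Wiberg's kind, in the IAO basis.

Now walk the path from the reactant end. At the opening point, how far does C1 stand from Si5 and from H5, how long is Si5-H5, and what bond orders do the three pairs carry? 3% of the way along the stretch of the path in which the bonds change, the electronic energy at B3LYP-D3(BJ)/def2-SVP in the gas phase lies 1.7 kcal/mol above the complex of the two partners; C1-Si5 measures 2.76 Å (bond order 0.11), C1-H5 measures 2.48 Å (0.03), Si5-H5 measures 1.50 Å (0.91).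

Where does the transition state lie along that stretch? 72% of the stretch of the path in which the bonds change lies before the transition state. Judged by how far the bond changes have come at the transition state, 45% on average (under 40% early, over 60% late), the transition state is central; the per cent of the stretch says where it lies on the way, which is another measure. The path runs in one stage.

How high is that transition state? The calculation puts the climb at an 8.7 kcal/mol barrier at B3LYP-D3(BJ)/def2-SVP in the gas phase, in electronic energy, above the complex of the two partners. Beside it stands a 9.5 kcal/mol barrier at ωB97M-V/def2-TZVP//B3LYP-D3(BJ)/def2-SVP in the gas phase, in electronic energy, above the complex of the two partners.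

And what do C1-Si5, C1-H5 and Si5-H5 look like at the next point on the way? 76% of the way along the stretch of the path in which the bonds change, the electronic energy at B3LYP-D3(BJ)/def2-SVP in the gas phase lies 8.4 kcal/mol above the complex of the two partners; C1-Si5 measures 2.02 Å (bond order 0.57), C1-H5 measures 1.69 Å (0.39), Si5-H5 measures 1.63 Å (0.49). At 76% of that stretch the path is not yet at its end: the energy there lies 66.8 kcal/mol above the minimum at the product end of the path. The whole step has a reaction energy of -58.4 kcal/mol at B3LYP-D3(BJ)/def2-SVP in the gas phase, in electronic energy, between the minima at the two ends of the path.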